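`COC(=O)[N-:1][N+:3](C)=[CH2:9].C[CH:7]=[CH2:6]>>COC(=O)[N:1]1[N:3](C)[CH2:9][CH2:6][C@H:7]1C`

`COC(=O)[N-:1][N+:3](C)=[CH2:9].NC(=O)[CH:7]=[CH2:6]>>COC(=O)[N:1]1[N:3](C)[CH2:9][CH2:6][C@@H:7]1C(N)=O`

The two reactions shown share their class: either one, taken from left to right as drawn, is a 1,3-dipolar cycloaddition of an azomethine imine to an alkene.

Both reactions have the same azomethine imine on the left-hand side, `[CH2:9]=[N+:3](C)[N-:1]C(=O)OC`. Its reacting chain is N1, N3 and C9: N1 bears the ester group and a negative formal charge, N3 bears a positive formal charge, and N3 is double-bonded to the methylene carbon C9. Beside it stands an alkene with the double bond C6-C7, where C6 is a methylene end and C7 carries one hydrogen and the group that varies. That alkene is `C=CC` in the methyl member and `C=CC(N)=O` in the carbamoyl member.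

The right-hand side of each reaction is a single molecule with a saturated five-membered ring: `COC(=O)[N:1]1[C@H:7](C)[CH2:6][CH2:9][N:3]1C` for the methyl member and `COC(=O)[N:1]1[C@@H:7](C(N)=O)[CH2:6][CH2:9][N:3]1C` for the carbamoyl member. The ring runs N1, N3, C9, C6, C7 and back to N1. Two new bonds stand on the right-hand side in both reactions, C9-C6 and N1-C7. C9-N3 drops to a single bond, C6-C7 drops to a single bond, and the formal charges on N1 and N3 are gone.

The one group changed is the one on C7: methyl in the methyl member, carbamoyl in the carbamoyl member. On each side it sits directly on an atom whose bonds change: on the left an alkene carbon, on the right the ring carbon next to N1.

Lower means further towards the negative; at 1.0 kcal/mol or less apart, two reaction energies are too close to call; both reaction energies are defined alike: the difference between the separate, relaxed molecules of the two sides, with the left-hand side subtracted; only the medium changes; the reaction energies stay electronic and at B3LYP-D3(BJ)/def2-SVP; in the solvent model no structure is relaxed again: reactants and products stand as optimised in the gas phase. The reaction energies in the gas phase are -50.9 kcal/mol (the methyl member) and -57.0 kcal/mol (the carbamoyl member); the difference comes to 6.1 kcal/mol, and the lower value belongs to the carbamoyl member. In a conductor-like polarizable continuum model of acetonitrile the reaction energy of the methyl member is -47.4 kcal/mol and that of the carbamoyl member -48.4 kcal/mol; neither is named as the lower, since 1.0 kcal/mol is too close to call. On paper, the carbamoyl member's reaction forwards and the methyl member's backwards add up to an exchange, whose energy is the carbamoyl member's reaction energy less the methyl member's. From the gas phase to the conductor-like model of acetonitrile, +3.5 kcal/mol is the shift of the methyl member's reaction energy and +8.6 kcal/mol that of the carbamoyl member's: the difference goes from -6.1 kcal/mol to -1.0 kcal/mol, a change of 5.1 kcal/mol. From 146 reactions of this class 113 pairs were formed and counted: the median shift of a reaction energy is 4.2 kcal/mol in size, the median change of a difference 1.0 kcal/mol; eight in ten differences change by 1.7 kcal/mol or less; for the 82 pairs that can be ranked in the gas phase, the ranking in the conductor-like model of acetonitrile is the same in 71, reversed in 1 and too close to call in 10; this pair is part of that count. For a pair of the class that was not counted, the difference in the gas phase serves as the estimate in the conductor-like model of acetonitrile, to within 1.7 kcal/mol eight times out of ten; of the 82 ranked pairs the ranking survives in 71; for a single reaction energy the median shift is 4.2 kcal/mol, two times the difference's 1.0 kcal/mol or more; whether the continuum model is right in itself, these counts do not say. Held against that rule, this pair's difference changes by 5.1 kcal/mol, outside the rule's 1.7 kcal/mol; the carbamoyl member lies lower in the gas phase, while in the conductor-like model of acetonitrile no lower member can be named.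

How often such an estimate holds was counted on some computed cases of the class; for further cases it may hold less often.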